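`Cc1cc2nc(C[S:6][c:8]3nn[c:3](-[c:1]4ccncc4)[n:9]3-[c:4]3[cH:7]ccc[c:10]3[Cl:5])cc(=O)n2cc1C`

The part that moves is the chlorophenyl ring on N9 of the triazole, and we put the whole molecule on the board: `Cc1cc2nc(C[S:6][c:8]3nn[c:3](-[c:1]4ccncc4)[n:9]3-[c:4]3[cH:7]ccc[c:10]3[Cl:5])cc(=O)n2cc1C`. The neural network potential OrbMol v2 yielded both geometries and energies. The chlorophenyl ring joins the five-membered triazole through N9-C4, and that single bond is our axis. No bond forms or breaks: this is a biaryl-type turn through the plane. Of the four atoms beside the axis, C8 bears a sulfur substituent, C3 bears an aryl ring, C10 bears a chlorine and C7 bears a hydrogen. In the flat form C8 lines up with C7, and C3 with C10. A second flat form, C8 beside C10, was left out.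

The forecaster, with only the drawing in hand, read the chlorophenyl as a ring flanked on both sides by substituted carbons. The start was pictured as almost perpendicular to the triazole, with the chlorine on C10 held away from both neighbours and only a slight tilt from residual conjugation or a weak contact between the chlorine and the sulfur or pyridyl. For the passage, the forecaster reasoned that the chlorine squeezing past C3 and its pyridyl ring set the cost, while the hydrogen on C7 slid past the sulfur. Relief seemed available, since the pyridyl could present its thin face, the methylene arm on sulfur could swing away, and the splayed outer angles of the five-membered ring opened the bay. The bonds at N9 and C4 could also bend outward. Even so, a chlorine passing an aryl-bearing carbon in plane looked severe, and the forecast settled on a substantial barrier that stopped short of a locked ring.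

Now we turn to the board and write down what the calculation gives. The potential stands in for ωB97M-V in def2-TZVPD. The twist about N9-C4 passes from about 65° in the first minimum to 8° at the saddle and to about 75° in the second minimum. For the twist at the start the forecast stood at 80°, about 15° too wide. Next comes the energy ladder, which we read from the left of the board. Counting starts at the starting form, with gas-phase electronic energy. We then write a climb of 28.0 kcal/mol to the saddle point. The barrier rests on a single initial conformer. For the barrier the guess came to 21.0 kcal/mol, 7.0 kcal/mol too low. We also note a barrier of 26.6 kcal/mol for the way back. The second minimum sits 1.4 kcal/mol above the first.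

Now we walk the edges of the turning ring, first the sulfur side and then the chlorine side. On the edge where C8 faces C7, the closest contact at the saddle point is S6···H7 at 2.26 Å. On the edge where C3 faces C10, the closest contact at the saddle point is C1···Cl5 at 2.86 Å. We stay at N9 and read the bond and the angle there. At the transition state N9-C4 measures 1.46 Å; it is 1.42 Å in the first minimum and 1.42 Å in the second minimum. The angle C3-N9-C4 reads 133° in the transition structure, against 130° in the first minimum and 128° in the second minimum. The dihedral angle C8-N9-C4-C10 measures -175° in the transition structure. Last, we look at the pyridyl ring. A turn about C3-C1 comes with the motion.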